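`CO[C:7](C)=[C:2]=O.FC(F)[CH:3]=[O:9]>>CO[C@@:7]1(C)[C:2](=O)[O:9][C@@H:3]1C(F)F`

`C[C:7](Cl)=[C:2]=O.FC(F)[CH:3]=[O:9]>>C[C@@:7]1(Cl)[C:2](=O)[O:9][C@H:3]1C(F)F`

One class holds both reactions shown: taken from left to right as drawn, either one is a [2+2] cycloaddition of a ketene with a carbonyl compound to a beta-lactone.

Single change between the two: the methoxy member carries a methoxy group on C7, and the chloro member carries a chloro group on that same carbon. Left-hand side of each: two molecules. One is a ketene, with C7 double-bonded to C2 and C2 double-bonded to its oxygen. The other is an aldehyde, whose C3 is double-bonded to O9 and bears a difluoromethyl group. Right-hand side of each: one molecule, a beta-lactone with a four-membered ring. That ring runs C7, C2, O9, C3 and closes back onto C7. The right-hand side has two bonds that the left-hand side lacks, the same two in both members. C7-C3 forms, joining the ketene's substituted carbon to the aldehyde carbon. C2-O9 forms, joining the ketene's central carbon to the aldehyde oxygen. C7-C2 drops to a single bond, and C3-O9 drops to a single bond. Note for later: the changed group sits directly on C7 on both sides, on an atom whose bonds change. At left that atom is the ketene's substituted end; at right it is a ring carbon bonded to C2 and C3.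

For both members the reaction energy is taken between the separate, relaxed molecules of the two sides, right-hand side less left-hand side; a difference of 1.0 kcal/mol or less is too close to call; above that, the lower reaction energy is the more negative or less positive one; the four numbers rest on the structures optimised at B3LYP-D3(BJ)/def2-SVP; only the level changes; the reaction energies stay electronic and in the gas phase.

Taken at M06-2X/def2-TZVP, the reaction energy is -45.9 kcal/mol in the methoxy member's case and -40.6 kcal/mol in the chloro member's, so that the methoxy member lies 5.3 kcal/mol lower.

The reaction energies at ωB97M-V/def2-TZVP are -47.6 kcal/mol (the methoxy member) and -42.1 kcal/mol (the chloro member); the difference comes to 5.5 kcal/mol, and the lower value belongs to the methoxy member.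

The difference, the chloro member's reaction energy less the methoxy member's, is what a formal exchange would cost or give: the chloro member's reaction forwards together with the methoxy member's backwards.

On going from M06-2X/def2-TZVP to ωB97M-V/def2-TZVP the reaction energy of the methoxy member shifts by -1.7 kcal/mol, the one of the chloro member by -1.5 kcal/mol; that takes the difference from +5.3 kcal/mol to +5.5 kcal/mol: a change of 0.2 kcal/mol.

For this class the count runs over 461 pairs, which draw on 357 reactions: 0.3 kcal/mol is the median size of a difference's change, 1.6 kcal/mol that of a reaction energy's shift; in eight pairs out of ten the change is 0.5 kcal/mol or less; of 388 pairs with a lower member at M06-2X/def2-TZVP, that member is still the lower at ωB97M-V/def2-TZVP in 384, the other one in none, and the call is too close in 4; that count includes this pair.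

If the pair is a new one of this class, the difference at ωB97M-V/def2-TZVP can be put equal to the one at M06-2X/def2-TZVP, a rule that is off by 0.5 kcal/mol or less eight times out of ten; of the 388 ranked pairs the ranking survives in 384; for a single reaction energy the median shift is 1.6 kcal/mol, two times the difference's 0.3 kcal/mol or more; what is measured is the change of level, not the error of either level.

Carried over unchanged, this pair's difference would be off by 0.2 kcal/mol, within the 0.5 kcal/mol allowed; the methoxy member stays the lower member, at M06-2X/def2-TZVP and at ωB97M-V/def2-TZVP.

How often such an estimate holds was counted on some computed cases of the class; for further cases it may hold less often.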